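`C[C:10](=[O:7])[C:8](c1cccnc1)=[C:6]=[O:2].FC(F)(F)[CH:3]=[O:1]>>C[C:10]1=[C:8](c2cccnc2)[C:6](=[O:2])[O:1][C@@H:3](C(F)(F)F)[O:7]1`

`C[C:10](=[O:7])[C:8](c1cccnc1)=[C:6]=[O:2].[CH2:3]=[O:1]>>C[C:10]1=[C:8](c2cccnc2)[C:6](=[O:2])[O:1][CH2:3][O:7]1`

One class holds both reactions shown: taken from left to right as drawn, either one is a [4+2] cycloaddition of an alpha-oxoketene with a carbonyl compound to a 1,3-dioxin-4-one.

Same in both: the alpha-oxoketene on the left-hand side. Its C8 carries a pyridine ring and is bonded to two further carbons: C6, the ketene carbon bearing O2, and C10, the ketone carbon bearing O7 and a methyl group. Next to it on the left stands the carbonyl partner, with C3 double-bonded to O1. In the trifluoromethyl member that partner is an aldehyde, C3 bearing one hydrogen and a trifluoromethyl group. In the hydrogen member it is formaldehyde, C3 bearing two hydrogens.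

The right-hand side of each member is a single molecule with a six-membered ring, two of its ring atoms being oxygens. Going round it: C10, C8, C6, O1, C3, O7. Two bonds form, O7-C3 and C6-O1, and no bond is lost outright. Four drawn bonds change instead: C3-O1 drops to a single bond, O7-C10 drops to a single bond, C8-C6 drops to a single bond, and C10-C8 rises to a double bond.

The one group that differs sits on C3: trifluoromethyl in the trifluoromethyl member, hydrogen in the hydrogen member. C3 is itself an atom whose bonds change, so the group stands directly on a reacting atom on the left. On the right it stands on that same atom, now the ring carbon between O1 and O7.

Only the medium changes; the reaction energies stay electronic and at B3LYP-D3(BJ)/def2-SVP; the structures of reactants and products were optimised once, in the gas phase, and both media use them; both reaction energies are defined alike: the difference between the separate, relaxed molecules of the two sides, with the left-hand side subtracted; lower means more negative or less positive, and a lower member is named only where the two differ by more than 1.0 kcal/mol.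

Taken in the gas phase, the reaction energy is -37.2 kcal/mol in the trifluoromethyl member's case and -38.4 kcal/mol in the hydrogen member's; the difference comes to 1.2 kcal/mol, and the lower value belongs to the hydrogen member.

The reaction energies in a conductor-like polarizable continuum model of acetonitrile are -35.8 kcal/mol (the trifluoromethyl member) and -37.4 kcal/mol (the hydrogen member): a difference of 1.6 kcal/mol, and the hydrogen member lies lower.

Subtracting the trifluoromethyl member's reaction energy from the hydrogen member's gives the energy of a formal exchange: the hydrogen member's reaction forwards, the trifluoromethyl member's backwards.

Between the gas phase and the conductor-like model of acetonitrile the shifts in reaction energy are +1.4 kcal/mol for the trifluoromethyl member, +1.0 kcal/mol for the hydrogen member; the difference was -1.2 kcal/mol and becomes -1.6 kcal/mol: a change of 0.4 kcal/mol.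

From 468 reactions of this class 824 pairs were formed and counted: one reaction energy shifts by 1.7 kcal/mol and a pair's difference by 0.5 kcal/mol (median sizes); in eight pairs out of ten the difference changes by 1.1 kcal/mol at most; 551 pairs can be ranked in the gas phase, and in the conductor-like model of acetonitrile the ranking is unchanged in 502, reversed in 1 and lost, as too close, in 48; this pair was itself counted.

Given a further pair from this class, take the difference in the conductor-like model of acetonitrile to be its value in the gas phase: within 1.1 kcal/mol of that value eight times out of ten; in 502 of the 551 ranked pairs the lower member stays the same; the 0.5 kcal/mol of a difference compares with 1.7 kcal/mol for a reaction energy on its own: at least double; agreement between the two settings is counted; the accuracy of the continuum model is a separate matter.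

The rule, applied to this pair, misses by 0.4 kcal/mol, within the 1.1 kcal/mol allowed; and the hydrogen member keeps the lower reaction energy from the gas phase to the conductor-like model of acetonitrile.

How often such an estimate holds was counted on some computed cases of the class; for further cases it may hold less often.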